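Let us begin with what we have drawn on the board: `O=S(c1ccc(cc1)-n1cnc(c1-c1ccc(cc1)F)C[CH:8]=[CH2:6])(=O)C.C1CCCC(C1)[C:7]#[N+:5][O-:1]>>c1cc(-c2c(ncn2-c2ccc(cc2)S(=O)(C)=O)C[C@H:8]2[O:1][N:5]=[C:7]([CH2:6]2)C2CCCCC2)ccc1F`. On the left, the substrate has an imidazole ring with a fluorophenyl group and a methylsulfonylphenyl group, and an allyl chain hangs from the ring. In that chain the terminal carbon C6 is doubly bonded to C8, and C8 is tied through a methylene group to the ring. The partner is the cyclohexyl nitrile oxide, with the cyclohexyl group on C7, a triple bond from C7 to N5, a formal positive charge on N5 and a formal negative charge on O1. On the right, C6-C7 and C8-O1 are new bonds. C6-C8 drops to a single bond, and C7-N5 drops to a double bond. The product carries a new five-membered ring.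

In kind, the step is a cycloaddition of a nitrile oxide to a terminal alkene.

We want to know how high the barrier is and how long the two forming bonds are at the transition state. The forecaster saw the structures, the changing bonds, the method and the questions, but no number. The forecaster reasoned that C6-C7 would be the shorter contact at the transition state, since C6 would meet the partner unhindered and C7 would carry a large orbital coefficient. It expected C8-O1 to be the longer contact, since oxygen would be reaching the more substituted carbon. For the energy, the forecaster pictured the large substrate holding the nitrile oxide by dispersion and by electrostatic contact with its imidazole and aryl rings. It reasoned that some of that hold would be lost on reaching the alkene. It concluded that the barrier should come out above what separated partners would need.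

Now we turn to the calculation.

Behind both geometries and energies stands OrbMol v2, which is a neural network potential. The potential mimics ωB97M-V with def2-TZVPD. Geometries and energies both carry a correction from a small network trained on similar steps at the potential's target DFT level.

For the energies, barriers count from the complex of both partners, as gas-phase electronic energy.

Over the whole step we have an energy change of -43.8 kcal/mol between the two end minima. For the climb, the calculation shows an activation barrier of 19.9 kcal/mol. The blind guess of 17.0 kcal/mol for the barrier lies 2.9 kcal/mol under the calculated value. Just one starting arrangement and conformer of the partners was followed.

Next we look at the bonds themselves. For what comes now, bond orders (Wiberg) and charges were computed with GFN2-xTB. On the board we add a C6-C8 bond order of 1.69 at the saddle point, a C7-N5 bond order of 2.11 and an N5-O1 bond order of 1.35. Beside them we write a C6-C7 bond order of 0.27 and a C8-O1 bond order of 0.19. Between the partners, the substrate has given up electron density at the saddle point, and the cyclohexyl nitrile oxide has taken up electron density at the transition state.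

Then come the distances. The product has C6-C7 measuring 1.51 Å at the product end and C8-O1 at 1.44 Å at the path's product end. Moving our attention to the saddle structure, we write down C6-C7 at 2.17 Å at the saddle point. The guess of 2.22 Å for C6-C7 is 0.05 Å longer than the calculated value. On the oxygen side, we read C8-O1 at 2.30 Å in the transition structure. The guess of 2.42 Å for C8-O1 is 0.12 Å longer than the calculated value.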